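The step runs from a gold alkyne cation built on an aniline thiosemicarbazone to a gold-bearing indolium: `[Au+:7]<-1(<-[C:4]2N(C)C(C)=C(N2C)C)<-[C:3](C)#[C:5]1c1cccc(/C(=[N:6]/NC(N2CCOCC2)=S)C)c1[NH2:1]>>[Au:7](<-[C:4]1N(C(C)=C(N1C)C)C)[C:5]1c2c([NH2+:1][C:3]=1C)c(ccc2)/C(=[N:6]/NC(N1CCOCC1)=S)C`. Both geometries and energies were produced by OrbMol v2, which is a neural network potential. The walk starts at the far end of the drawing, at the morpholine ring, whose nitrogen sits on a thiocarbonyl carbon. That carbon also bears a nitrogen with its hydrogen, and this nitrogen is bonded to the imine nitrogen N6. The imine carbon carries a methyl group and a benzene ring. On the next ring carbon sits the amine nitrogen N1 with H1 among its hydrogens, and the ring carbon after that bears C5. C5 is joined to C3, which carries a methyl group, and these alkyne carbons together lend their electrons side-on to Au7, where the walk ends. In the starting complex Au7 carries a tetramethyl imidazolylidene carbene. The complex is a cation with one charge, computed without a counterion.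

What happens here is the closure of a five-membered ring by a neighbouring heteroatom on a gold-bound alkyne. By the drawing, C3-N1 forms while Au7-C3 breaks. The new ring holds N1, C3, C5 and the ring carbons between C5 and N1, and Au7 stays on C5.

The drawing leaves several questions open. How far apart are C3 and N1 at the top, and how much of the hold of Au7 on C3 survives there? Does the metal settle on C5, and does the line through C4, Au7 and C5 stay straight? What becomes of the alkyne? Does the contact between H1 and N6 outlast the closure? What does the step cost, and where does it end?

C3-N1 is 2.30 Å at the top and 1.50 Å at the finish. Au7-C3 moves from 2.26 Å through 2.66 Å at the top to 3.05 Å. Au7-C5 runs from 2.30 Å at the outset to 2.09 Å at the top and to 2.05 Å at the finish. At the top the angle C4-Au7-C5 is 177°, at the finish 180°. At the top C5-C3 measures 1.26 Å; it is 1.23 Å at the outset and 1.34 Å at the finish. At the top the angle Au7-C5-C3 comes to 102°; it is 73° at the outset and 127° at the finish. The distance H1···N6 is 1.9 Å at the outset, 2.0 Å at the top and 2.2 Å at the finish.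

The energies follow. OrbMol v2 approximates ωB97M-V/def2-TZVPD; a small network trained at that level on similar steps corrected the electronic energies. Zero-point energy is left out of the electronic energies. Counting starts at the first minimum, with gas-phase electronic energy, where nothing else is named. The closure requires a climb of 16.2 kcal/mol in electronic energy to the saddle point and a barrier of 16.6 kcal/mol in free energy (298 K, one atmosphere, low modes after Grimme). The barrier rests on one starting conformer. The second minimum sits 9.9 kcal/mol below the first in electronic energy. The finish then faces 26.1 kcal/mol in electronic energy for the reverse step. In free energy at 298 K, end minus start is -6.1 kcal/mol. Thermal terms stem from the uncorrected potential.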